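The azide `N#CC[N:8]=[N+:2]=[N-:9]` carries a methylene group bearing a cyano group on its end nitrogen N8; N2 stands in the middle of the azide chain and N9, with no substituent, at its other end. The alkyne `C[C:4]#[C:5]c1ccccn1` has a methyl group on C4 and a pyridine ring on C5, joined through the ring carbon next to the pyridine nitrogen. The reaction as drawn is `N#CC[N:8]=[N+:2]=[N-:9].C[C:4]#[C:5]c1ccccn1>>C[c:4]1[n:9][n:2][n:8](CC#N)[c:5]1-c1ccccn1`. As drawn, from left to right, this step is a 1,3-dipolar cycloaddition of an azide to an alkyne. Two bonds form, N8-C5 and N9-C4. The product `Cc1nnn(CC#N)c1-c1ccccn1` holds a five-membered ring of three nitrogens and two carbons, with the pyridine ring on the carbon next to the substituted nitrogen.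

The saddle point of this step and the minima on both sides were optimised at B3LYP-D3(BJ)/def2-SVP; each further level is a single point on those structures. How high is the barrier at each level? How large is the reaction energy? And by how much does each barrier differ from the one at the level of the geometries?

For what comes next, unless something else is named, an energy here is an electronic energy at B3LYP-D3(BJ)/def2-SVP in the gas phase and a barrier is counted from the separated molecules. The calculation gives a 10.2 kcal/mol barrier in electronic energy above the separated molecules at B3LYP-D3(BJ)/def2-SVP in the gas phase. The first single point returns a 14.9 kcal/mol barrier in electronic energy above the separated molecules at B3LYP-D3(BJ)/def2-TZVP//B3LYP-D3(BJ)/def2-SVP in the gas phase. The second single point returns a 14.7 kcal/mol barrier in electronic energy above the separated molecules at M06-2X/6-31G(d)//B3LYP-D3(BJ)/def2-SVP in the gas phase. The third single point returns a 16.8 kcal/mol barrier in electronic energy above the separated molecules at ωB97X-D/6-311+G(d,p)//B3LYP-D3(BJ)/def2-SVP in the gas phase.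

The step as a whole comes out with a reaction energy that comes to -77.9 kcal/mol in electronic energy between the separate, relaxed molecules of the two sides at B3LYP-D3(BJ)/def2-SVP in the gas phase. The first single point delivers a reaction energy that comes to -68.8 kcal/mol in electronic energy between the separate, relaxed molecules of the two sides at B3LYP-D3(BJ)/def2-TZVP//B3LYP-D3(BJ)/def2-SVP in the gas phase. The second delivers a reaction energy that comes to -81.8 kcal/mol in electronic energy between the separate, relaxed molecules of the two sides at M06-2X/6-31G(d)//B3LYP-D3(BJ)/def2-SVP in the gas phase, and the third a reaction energy that comes to -78.1 kcal/mol in electronic energy between the separate, relaxed molecules of the two sides at ωB97X-D/6-311+G(d,p)//B3LYP-D3(BJ)/def2-SVP in the gas phase.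

Now the shifts of the barrier, in the same sequence of levels. For the first single point, with B3LYP-D3(BJ)/def2-SVP as the reference, B3LYP-D3(BJ)/def2-TZVP//B3LYP-D3(BJ)/def2-SVP gives a barrier, counted from the separated molecules, that is 4.7 kcal/mol higher, in electronic energy in the gas phase. For the second, with B3LYP-D3(BJ)/def2-SVP as the reference, M06-2X/6-31G(d)//B3LYP-D3(BJ)/def2-SVP gives a barrier, counted from the separated molecules, that is 4.5 kcal/mol higher, in electronic energy in the gas phase. For the third, with B3LYP-D3(BJ)/def2-SVP as the reference, ωB97X-D/6-311+G(d,p)//B3LYP-D3(BJ)/def2-SVP gives a barrier, counted from the separated molecules, that is 6.6 kcal/mol higher, in electronic energy in the gas phase.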